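`Cl[C:5]([CH:2]=[CH2:8])=[CH2:3].COC(=O)[C:4](Br)=[CH2:9]`

The ring in which the bonds change has six atoms: C8, C2, C5 and C3 come from one molecule, C4 and C9 from the other. The case concerns a single step, drawn as `Cl[C:5]([CH:2]=[CH2:8])=[CH2:3].COC(=O)[C:4](Br)=[CH2:9]>>COC(=O)[C@:4]1(Br)[CH2:8][CH:2]=[C:5](Cl)[CH2:3][CH2:9]1`.

One molecule is the chlorinated diene `C=CC(=C)Cl`, labelled `Cl[C:5]([CH:2]=[CH2:8])=[CH2:3]`. Its chain of four carbons runs C8, C2, C5, C3. C8 is a methylene end, doubly bonded to C2, which carries one hydrogen. C2 is singly bonded to C5, an inner carbon that carries the chlorine and is doubly bonded to C3, the other methylene end.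

The other molecule is the alkene `C=C(Br)C(=O)OC`, labelled `COC(=O)[C:4](Br)=[CH2:9]`. Its double bond joins C9, a methylene end, to C4. Both the bromine and a methyl ester group sit on C4, so one alkene carbon carries two substituents and the other carries none.

At the diene's C8 end, C8-C4 forms; at its C3 end, C3-C9 forms. In the same step, C2-C5 rises to a double bond, while C8-C2, C5-C3 and C4-C9 each drop to a single bond. The bonds to chlorine, to bromine and within the ester group stay as drawn. The transition state is recorded as exo, with the diene s-cis.

The product `COC(=O)[C@]1(Br)CC=C(Cl)CC1`, labelled `COC(=O)[C@:4]1(Br)[CH2:8][CH:2]=[C:5](Cl)[CH2:3][CH2:9]1`, is a cyclohexene whose ring holds six carbons. Its one carbon-carbon double bond joins C2, still bearing its hydrogen, to C5, still bearing the chlorine. C8, C3 and C9 are now ring methylene groups. The bromine and the ester group both remain on C4, which has no hydrogen and is a stereocentre as drawn, its four different substituents being the bromine, the ester group, C8 and C9. C4 and C5 lie opposite each other across the ring.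

As drawn, this reaction is a Diels-Alder reaction; a card of that class is counted over 38 such reactions that we have computed ourselves, each with a path that joins its two ends; all of them are computed here along the path that puts the dienophile's carbonyl, cyano or nitro group exo (away from the diene's inner carbons) and places the carbon that bears it 1,4 to the diene's substituted carbon on the new ring, and pair a 2-substituted open-chain diene with a 1,1-disubstituted alkene. The level is ωB97M-V/def2-TZVP//B3LYP-D3(BJ)/def2-SVP in the gas phase, the energies are electronic, and a barrier counts from the separated molecules. Eight of ten barriers of the card lie between 14.9 kcal/mol and 18.5 kcal/mol; the median is 16.8 kcal/mol. Tried on its own members, each left out in turn, the median of the others misses the calculated barrier by 1.4 kcal/mol on the mean; 82% of these estimates lie within two kcal/mol. The card's estimate for this reaction, made without it, comes to 16.6 kcal/mol. The calculation gives a barrier of 17.2 kcal/mol. This barrier lies inside the span in which eight of ten of the card's barriers lie. At 0.6 kcal/mol too low, the estimate's miss is smaller than the card's mean error of 1.4 kcal/mol. At the saddle point, for C8-C4 eight of ten of the card's reactions have 2.51 Å to 2.79 Å, the card estimates 2.61 Å, and the calculation gives 2.62 Å; for C3-C9 eight of ten of the card's reactions have 1.99 Å to 2.09 Å, the card estimates 2.04 Å, and the calculation gives 2.02 Å. As judged by how far its bonds have changed, the saddle point is early.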